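`C=C(C)/[C:1](O)=[C:6](\[NH2:2])[CH3:8]`

A hydroxyl group and an isopropenyl group sit on C1, an amino group with nitrogen N2 and a methyl group with carbon C8 sit on C6, and a double bond joins C1 to C6 in `C=C(C)/[C:1](O)=[C:6](\[NH2:2])[CH3:8]>>C=C(C)[C:1](O)([C-:6]=[NH2+:2])[CH3:8]`. What changes in this step is this: a carbon-carbon bond forms, a carbon-carbon bond breaks, a carbon-nitrogen single bond becomes a double bond and a carbon-carbon double bond becomes a single bond; the class of this step holds steps that start from one molecule, taken from a public data set and computed anew, that share one pattern of such changes with it. Membership goes by the changing bonds and by which of them share an atom, not by what else the molecule bears; the largest member has 10 non-hydrogen atoms.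

The reactant is a neutral open chain, and each carbon of the C1-C6 double bond carries two substituents and no hydrogen. A second carbon-carbon double bond stands in the isopropenyl group, directly attached to C1. N2 bears two hydrogens and C8 bears three. The atom that changes its partner is C8: the C8-C6 bond breaks and the C8-C1 bond forms. At the saddle point C1, C6 and C8 form a three-membered ring, and N2 lies outside it. The C1-C6 double bond drops to a single bond, and the C6-N2 bond rises to a double bond. In the product C1 bears C8 as its fourth substituent. C6 is bonded to C1 and N2 alone, with a formal negative charge, and N2 carries a formal positive charge.

The two barriers told here count from the minimum at the reactant end of the path; in this class one molecule passes through the saddle point; all at B3LYP-D3(BJ)/def2-SVP in the gas phase, the geometries and harmonic frequencies too. The zero-point energy is the vibrational energy left at absolute zero; the saddle point's share less the starting point's is added to the electronic barrier. This step's barrier goes from 78.8 kcal/mol in electronic energy to 76.6 kcal/mol with zero-point energy: by -2.2 kcal/mol. 110 of this class's steps give a median correction of -2.0 kcal/mol; their middle four fifths span -2.6 kcal/mol to -1.6 kcal/mol; the step told here lies inside that range. On a further step of the class take 2.0 kcal/mol off the electronic barrier and keep a margin of 0.6 kcal/mol: that held in at least four of five counted steps. Here: 76.8 kcal/mol with the median correction, 76.6 kcal/mol by the calculation: 0.2 kcal/mol apart, inside the margin.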